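Look at what hangs on the reacting atoms in `CC/[C:1](C)=[S+:3]/[O-:6].C[C:5]#[C:7]Br>>CC[C@@:1]1(C)[S:3][O:6][C:5](C)=[C:7]1Br`. In the left-hand molecule, C1 carries an ethyl group and a methyl group and is doubly bonded to S3, and S3 carries O6. As drawn, S3 has a formal plus charge and O6 a formal minus charge, so the chain of C1, S3 and O6 is three atoms long with both formal charges on its sulfur and oxygen. The other molecule is an alkyne with two different ends: C5 carries a methyl group, C7 carries a bromine, and neither carbon has a hydrogen on it. That gives a three-atom unit and a two-atom unit, and each end of one can reach for an end of the other.

The drawn product shows which way round the alkyne goes. C1-C7 forms at the bromine end, and O6-C5 forms at the methyl end. Two bonds form, and C1-S3 drops to a single bond. The product ring as drawn has five atoms, in the sequence C1, S3, O6, C5, C7, and the product carries no formal charges. C1 is now a ring carbon with four different groups on it: ethyl, methyl, S3 and C7. At the saddle point the reacting atoms form a ring of five atoms. How high is the pass that leads there?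

Each number in a solvent rests on single points at the gas-phase geometries, in electronic energy at B3LYP-D3(BJ)/def2-SVP, and is set against the gas phase; the barrier is counted from the complex of the two partners; up to 0.5 kcal/mol counts as about the same. The calculation gives this step a barrier of 21.1 kcal/mol in the gas phase. The bromine stays on C7 from start to finish. With the conductor-like model, acetonitrile raises the barrier by 1.5 kcal/mol; toluene raises it by 0.7 kcal/mol. The ethyl and methyl groups stay on C1 from start to finish. With SMD, acetonitrile raises the barrier by 0.8 kcal/mol; toluene raises it by 0.2 kcal/mol: the second counts as about the same as in the gas phase. The methyl group on C5 likewise stays where it is drawn. The two continuum models part most for acetonitrile: SMD gives a barrier 0.7 kcal/mol lower than the conductor-like model. Charges are IAO charges. The atoms that carry labels are C1, S3 and O6 of the left-hand molecule and C5 and C7 of the alkyne; at them C1-C7 and O6-C5 form, C1-S3 drops to a single bond and C5-C7 drops to a double bond. At the transition state the labelled atoms bear 0.31 e less charge, signs aside, than at the reactant end of the path. In every 100 steps computed alike whose labelled atoms bear over 0.10 e less charge, signs aside, at the transition state, acetonitrile in the conductor-like model lowers the barrier in 30, raises it in 35 and leaves it about the same in 35: this step belongs to the 35 with the higher barrier; in SMD acetonitrile raises this step's barrier.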